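`C[c:3]1o[c:9](N)[c:8](N)[c:4]1C`

Which groups sit on the reacting atoms? C3 and C4 each carry a methyl group, C8 and C9 each carry an amino group, and the ring oxygen stands between C3 and C9, in the step `C[c:3]1o[c:9](N)[c:8](N)[c:4]1C>>C[C:3]12O[C:9]1(N)[C:8](N)=[C:4]2C`. The steps classed with this one are steps that start from one molecule, taken from a public data set and computed anew; they share one pattern of bonds with it: a carbon-carbon bond forms, an aromatic carbon-carbon bond becomes a double bond, two aromatic carbon-carbon bonds become single bonds and two aromatic carbon-oxygen bonds become single bonds. The sorting looks at the changing bonds and at which of them share an atom, at nothing beyond in the molecule; the members hold up to 10 non-hydrogen atoms.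

What is the reactant? The molecule `C[c:3]1o[c:9](N)[c:8](N)[c:4]1C` is a furan: one five-membered ring of four carbons and one oxygen, with a substituent on every ring carbon and no hydrogen on the ring. In the drawing with alternating bonds, C3-C4 and C8-C9 are the double bonds and C4-C8 is the single bond between them.

Which bonds change between the labelled atoms? C3-C9 forms across the ring, joining the two carbons that flank the oxygen. C3-C4 drops to a single bond. C8-C9 drops to a single bond. C4-C8 rises to a double bond.

What does the product hold that the reactant lacks? The molecule `C[C:4]1=[C:8](N)[C:9]2(N)O[C:3]12C` is a bicycle, a three-membered ring with one oxygen fused to a four-membered ring of carbons. The two rings share the new bond C3-C9, and C4-C8 is the one double bond, inside the carbocycle. C3 now bears its methyl group, the oxygen, C4 and C9; C9 bears its amino group, the oxygen, C3 and C8.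

The geometries come from B3LYP-D3(BJ)/def2-SVP; the barriers, electronic energies in the gas phase, count from the minimum at the reactant end of the path. From B3LYP-D3(BJ)/def2-SVP to ωB97M-V/def2-TZVP this step's barrier goes from 88.1 kcal/mol to 87.4 kcal/mol: by -0.7 kcal/mol. Over 61 steps of the class, computed alike, that change has a median of -2.3 kcal/mol; its middle eight tenths run from -3.2 kcal/mol to -1.2 kcal/mol: this step lies over the upper end of that span. For a next step of this class computed alike, add the class's median to its barrier at B3LYP-D3(BJ)/def2-SVP and allow 1.1 kcal/mol either way for the barrier at ωB97M-V/def2-TZVP: of the steps counted, eight of ten or more bear that out. If nothing is added, this step's barrier at B3LYP-D3(BJ)/def2-SVP is 0.7 kcal/mol off the one at ωB97M-V/def2-TZVP; the class's median added gives a sum of 85.8 kcal/mol, 1.6 kcal/mol away: outside the allowance; here the barrier at B3LYP-D3(BJ)/def2-SVP taken as it is lies nearer than the sum. This step is itself among the 61 steps counted.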